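Bonds to account for in `[N-:3]=[N+:9]=[O:1].CC(=O)[C:6]1=[CH:2]CCCC1>>CC(=O)[C@:6]12CCCC[C@H:2]1[N:3]=[N:9][O:1]2`: O1-C6 and N3-C2 are the two new ones. No bond breaks outright. C6-C2 drops to a single bond, and O1-N9 drops to a single bond. N3-N9 is drawn double on both sides.

Start with the three-atom partner. It is a chain N3, N9, O1 with N9 in the middle, drawn with a negative formal charge on N3 and a positive one on N9; O1 carries none. Both ends of that chain take a new bond partner, and N9 takes none.

The other partner is a six-membered carbocycle with one ring double bond, C6-C2. C6 carries the acetyl group and has no hydrogen; C2 carries one hydrogen. Four methylene carbons link C2 back to C6 and are drawn unchanged in the product, and so is the acetyl group.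

Now match the ends of the chain to the ends of the double bond. The drawing puts the oxygen end on the carbon with the acetyl group and the terminal nitrogen on the carbon with the hydrogen. So O1 ends up on C6, and N3 ends up on C2. C6 then has bonds to three carbons and one oxygen, and C2 has bonds to two carbons, one nitrogen and one hydrogen. Both are drawn as stereocentres. The new ring as drawn has five atoms, C6, C2, N3, N9 and O1, and it shares C6-C2 with the six-membered carbocycle, so the product is a fused bicycle. The formal charges are gone in the product.

At the saddle point the reacting atoms form a ring of five atoms, and the carbonyl of the acetyl group is s-cis to the reacting double bond C6-C2.

Each number in a solvent rests on single points at the gas-phase geometries, in electronic energy at B3LYP-D3(BJ)/def2-SVP, and is set against the gas phase; the barrier is counted from the complex of the two partners; up to 0.5 kcal/mol counts as about the same.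

The calculation gives a barrier of 29.4 kcal/mol in the gas phase for this addition.

Acetonitrile lowers the barrier by 0.2 kcal/mol in the conductor-like model and lowers it by 1.1 kcal/mol in SMD: the first counts as about the same as in the gas phase.

Toluene lowers the barrier by 0.1 kcal/mol in the conductor-like model and lowers it by 0.4 kcal/mol in SMD: both count as about the same as in the gas phase.

Between the two solvents in the conductor-like model the barrier differs by 0.1 kcal/mol, which counts as about the same.

The charges are IAO charges.

The labelled atoms are O1, N9 and N3 of the three-atom chain and C6 and C2 of the ring double bond: O1-C6 and N3-C2 form at them, while O1-N9 and C6-C2 drop to single bonds.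

The labelled atoms bear 0.25 e less charge, whatever its sign, at the transition state than at the reactant end of the path.

Take 100 steps computed alike whose labelled atoms bear over 0.10 e less charge, signs aside, at the transition state: acetonitrile in the conductor-like model lowers the barrier in 31 of them, leaves it about the same in 35 and raises it in 34; this step is among the 35 with about the same barrier; in SMD acetonitrile lowers this step's barrier.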